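A: The forecaster saw the drawn step, `C[N:7]1[C:1](=O)[CH2:9][C@@H:3]1c1ccncc1>>C[N:7]=[C:1]=O.c1cc([CH:3]=[CH2:9])ccn1`, with the bonds that change, the level and the medium. It saw no number from the calculation.

B: What can be read off the drawing?

A: The reactant holds a four-membered ring. Its atoms run N7, C1, C9, C3. N7 carries a methyl group, C1 carries the carbonyl oxygen, and C3 carries a pyridine ring. C9-C1 and C3-N7 break. C9-C3 rises to a double bond, and N7-C1 rises to a double bond. As drawn, from left to right, this step is a [2+2] cycloreversion of a beta-lactam to an alkene and an isocyanate.

B: What would someone with only that drawing make of the cost?

A: The forecaster reasoned that the cost would lie in breaking two strong single bonds at one transition state, and that the developing pi bonds would refund part of it.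

B: Which bond would go further at the saddle point?

A: The forecaster reasoned that the pyridine ring on C3 would delocalize the radical or cationic character arising there as C3-N7 stretched. It expected the nitrogen lone pair to push toward C1 and start the isocyanate. It thought C9-C1 would lag because its cleavage would leave an unstabilized methylene end until the C9-C3 pi bond was well formed. C3-N7 should therefore end clearly longer at the transition state, with C9-C1 only moderately stretched.

B: And the overall look of that saddle point?

A: It reasoned that the leading bond would stand past the midpoint and the lagging bond short of it. The forecaster concluded that the transition state would be central.

B: Now the calculation. How high is the climb?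

A: The level is ωB97M-V/def2-TZVP//B3LYP-D3(BJ)/def2-SVP in the gas phase and the energies are given in electronic energy, unless something else is named; a barrier is counted from the reactant at its lowest located minimum. Over the whole step the balance is a reaction energy in electronic energy between the separate, relaxed molecules of the two sides at ωB97M-V/def2-TZVP//B3LYP-D3(BJ)/def2-SVP in the gas phase that comes to 18.6 kcal/mol. Reaching the transition state takes a 55.7 kcal/mol barrier in electronic energy above the reactant at its lowest located minimum at ωB97M-V/def2-TZVP//B3LYP-D3(BJ)/def2-SVP in the gas phase. The blind forecast of 52.0 kcal/mol for the barrier in electronic energy above the reactant at its lowest located minimum at ωB97M-V/def2-TZVP//B3LYP-D3(BJ)/def2-SVP in the gas phase lies 3.7 kcal/mol under the calculated value.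

B: What motion belongs to that saddle point?

A: The optimised structure has a single imaginary frequency of 220i cm-1. Of the stretching of the two breaking bonds in the imaginary mode, C9-C1 makes up 78%.

B: Take the lengths bond by bond, starting with C9-C1.

A: The reactant ring has a C9-C1 distance of 1.54 Å at the reactant end of the path, and the saddle point has a C9-C1 distance of 1.69 Å at the transition state. The forecast of 1.95 Å for C9-C1 is 0.26 Å longer than the calculated value.

B: And C3-N7?

A: Here the ring has a C3-N7 distance of 1.46 Å at the reactant end of the path, and the saddle point has a C3-N7 distance of 2.50 Å at the transition state. The forecast of 2.30 Å for C3-N7 is 0.20 Å shorter than the calculated value.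

B: What about the bonding at that point?

A: Bond orders are Wiberg bond orders in the IAO basis and charges are IAO charges, at B3LYP-D3(BJ)/def2-SVP. The structure carries C9-C1 with a bond order of 0.67 at the transition state and C3-N7 with a bond order of 0.18. On the other two ring bonds stand C9-C3 with a bond order of 1.23 and N7-C1 with a bond order of 1.45. Read bond by bond, C9-C1 has covered 28% of the way to its product bond order, and C3-N7 has covered 81% of the way to its product bond order. On average the two breaking bonds stand at 55% of their change in bond order. The step carries a synchronicity of 0.52 at the transition state. The blind forecast that the transition state would be central holds: the saddle point is central.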